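What happens to the atoms of this ring when the step is read from left to right?

Take the reaction as drawn: `C[C:6]1=[CH:8][CH:5]=[C:2](C2CC2)[CH2:9][S:1](=O)(=O)[CH2:4]1>>C[C:6](/[CH:8]=[CH:5]\[C:2](C1CC1)=[CH2:9])=[CH2:4].O=[S:1]=O`. The step drawn here, read from left to right, is a cheletropic loss of sulfur dioxide from a 2,7-dihydrothiepine 1,1-dioxide to a hexa-1,3,5-triene whose middle double bond is cis along the chain.

Look at the reacting atoms. S1 carries two oxygen atoms, each joined to it by a double bond. C9 and C4 are the two methylene carbons attached to S1. Next to C9 stands C2, which bears a cyclopropyl group; next to C4 stands C6, which bears a methyl group.

On the left there is one molecule, `C[C:6]1=[CH:8][CH:5]=[C:2](C2CC2)[CH2:9][S:1](=O)(=O)[CH2:4]1`, a seven-membered ring with C2-C5 and C8-C6 drawn as double bonds. On the right there are two molecules: `[CH2:4]=[C:6](C)/[CH:8]=[CH:5]\[C:2](=[CH2:9])C1CC1`, an open chain of six carbons that runs from C9 to C4 and has three double bonds, and `O=[S:1]=O`, sulfur dioxide, which is S1 with its two oxygen atoms.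

Two bonds break, C9-S1 and C4-S1, and with them the ring is gone. At one end of the chain, C9-C2 rises to a double bond. At the other end, C6-C4 rises to a double bond. In the middle, C5-C8 rises to a double bond. C2-C5 drops to a single bond, and C8-C6 drops to a single bond.

Throughout this class one molecule becomes two; each reaction energy is the difference between the separate, relaxed molecules of the two sides: what the product side has, less what the reactant side has; everything here is at B3LYP-D3(BJ)/def2-SVP in the gas phase, the geometries and harmonic frequencies too; free energies are for ideal gases at 298.15 K, each species at 1 atm. A correction of -19.0 kcal/mol leads from this step's reaction energy of 24.4 kcal/mol in electronic energy to 5.4 kcal/mol in free energy. The entropy term alone comes to -16.1 kcal/mol: two molecules move and turn freely where one did, and what was vibration is now free motion; beside the entropy term stands -2.9 kcal/mol of zero-point energy and thermal enthalpy. Leaving the class aside and counting all 8,144 computed steps in which one molecule becomes two, none larger than 24 non-hydrogen atoms, the median of the corrections is -15.1 kcal/mol and four in five fall between -17.1 kcal/mol and -13.3 kcal/mol; a step of an unknown class can go by this: take 15.1 kcal/mol off its electronic reaction energy, give or take 2.0 kcal/mol. That margin comes from the steps counted, most of which lose a small molecule, and does not hold for every class: many steps that split a molecule take off about 18 kcal/mol. In this one class 137 steps are counted: median correction -18.0 kcal/mol, four fifths of them between -18.7 kcal/mol and -17.6 kcal/mol; this step's own correction lies under that range. With the class known, take 18.0 kcal/mol off a further step's electronic reaction energy to get the one in free energy, with a margin of 0.7 kcal/mol, as far as that range reaches from the median; both margins are on the correction between the two kinds of energy, neither on the level's own error. This step by the coarser rule: 9.3 kcal/mol, against 5.4 kcal/mol from the calculation, a gap of 3.9 kcal/mol, outside that rule's margin of 2.0 kcal/mol. With the class's median instead, 24.4 kcal/mol less 18.0 kcal/mol makes 6.4 kcal/mol, 1.0 kcal/mol away from the computed 5.4 kcal/mol, outside the class's margin of 0.7 kcal/mol; here the class's rule comes nearer.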